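Notes to self, structures first: `C/[N+:8]([O-:5])=[CH:3]/C1CC1.c1coc([C:1]#[CH:2])c1>>C[N:8]1[O:5][C:1](c2ccco2)=[CH:2][C@H:3]1C1CC1`. On the left, C3 carries a cyclopropyl group and one hydrogen. Its neighbour N8 carries a methyl group and O5, with the formal positive charge on N8 and the negative one on O5. In the alkyne, C2 is the terminal carbon with its hydrogen, and C1 bears the furan ring.

As drawn, from left to right, this step is a 1,3-dipolar cycloaddition of a nitrone to an alkyne.

Two bonds form: C3-C2 and O5-C1. C3-N8 drops to a single bond, and C2-C1 is drawn triple on the left and double on the right. The product has a new five-membered ring.

What would one expect from this alone? The forecaster reasoned that an alkyne would be a somewhat poorer partner than a similar alkene because the linear alkyne would have to bend. The forecaster thought that the furan ring should stabilise the transition state by conjugation with the alkyne, and that the cyclopropyl group would have only a mild effect. The forecaster concluded that the barrier should stand somewhat above that of a nitrone adding to an alkene. The forecaster reasoned that two sigma bonds would replace two pi bonds. It expected an exothermic step, and it thought that the new ring would offset part of the gain.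

Now the energies. The setting, unless another is named: electronic energy, ωB97M-V/def2-TZVP//B3LYP-D3(BJ)/def2-SVP, the gas phase, with a barrier measured from the separated molecules. For this saddle point the calculation finds a 13.5 kcal/mol barrier in electronic energy above the separated molecules at ωB97M-V/def2-TZVP//B3LYP-D3(BJ)/def2-SVP in the gas phase. The blind forecast of 15.5 kcal/mol for the barrier in electronic energy above the separated molecules at ωB97M-V/def2-TZVP//B3LYP-D3(BJ)/def2-SVP in the gas phase was 2.0 kcal/mol too high, which counts as a hit.

The count can also start from the complex. That zero gives a 21.1 kcal/mol barrier in electronic energy above the complex of the two partners at ωB97M-V/def2-TZVP//B3LYP-D3(BJ)/def2-SVP in the gas phase. Next comes the distance between the two zeros, taken at the geometry's own level. Counted from the complex of the two partners the barrier in electronic energy at B3LYP-D3(BJ)/def2-SVP in the gas phase is 10.1 kcal/mol higher than counted from the separated molecules. One caution: in a basis of this size each partner borrows the other's basis functions once the two are close, which lowers the complex and the transition state by a few kcal/mol against the separated molecules (basis-set superposition).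

The other thing to vary on these same geometries is the level of theory. The barrier in electronic energy above the separated molecules in the gas phase, always with the saddle point and the minima on both sides as optimised at B3LYP-D3(BJ)/def2-SVP, comes to 8.4 kcal/mol at B3LYP-D3(BJ)/def2-SVP, 13.6 kcal/mol at M06-2X/6-311+G(d,p), 10.6 kcal/mol at M06-2X/6-31G(d), 14.5 kcal/mol at ωB97X-D/6-311+G(d,p) and 13.5 kcal/mol at ωB97M-V/def2-TZVP. Each shift is worth writing down against the geometry's own level. Going from B3LYP-D3(BJ)/def2-SVP to M06-2X/6-31G(d)//B3LYP-D3(BJ)/def2-SVP, in electronic energy in the gas phase, raises the barrier, counted from the separated molecules, by 2.2 kcal/mol. Going from B3LYP-D3(BJ)/def2-SVP to M06-2X/6-311+G(d,p)//B3LYP-D3(BJ)/def2-SVP, in electronic energy in the gas phase, raises the barrier, counted from the separated molecules, by 5.2 kcal/mol. Going from B3LYP-D3(BJ)/def2-SVP to ωB97X-D/6-311+G(d,p)//B3LYP-D3(BJ)/def2-SVP, in electronic energy in the gas phase, raises the barrier, counted from the separated molecules, by 6.1 kcal/mol.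

Last, where the step leads. The path closes with a -41.6 kcal/mol reaction energy in electronic energy between the minima at the two ends of the path at ωB97M-V/def2-TZVP//B3LYP-D3(BJ)/def2-SVP in the gas phase. The geometry's own level gives a -37.2 kcal/mol reaction energy in electronic energy between the minima at the two ends of the path at B3LYP-D3(BJ)/def2-SVP in the gas phase. The separate molecules give a -52.1 kcal/mol reaction energy in electronic energy between the separate, relaxed molecules of the two sides at ωB97M-V/def2-TZVP//B3LYP-D3(BJ)/def2-SVP in the gas phase. The blind forecast of -31.0 kcal/mol for the reaction energy in electronic energy between the separate, relaxed molecules of the two sides at ωB97M-V/def2-TZVP//B3LYP-D3(BJ)/def2-SVP in the gas phase was 21.1 kcal/mol too high.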